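Question: for the loss of methane from `CNNC(C)(C)O`, what does a reading of the structures alone lead one to forecast for the transition state and the barrier, and what does the calculation give for each item?

The forecaster's first thought was that this should be a fragmentation of one molecule, with a hydrogen handed over inside a small and cramped cycle of atoms. The labelled reaction is `C[NH:4][NH:8][C:7](C)(O)[CH3:1]>>C/[N:4]=[NH+:8]\[C-:7](C)O.[CH4:1]`. As drawn, H4 leaves N4 and goes to the methyl carbon C1. The C7-C1 bond breaks, the N4-H4 bond breaks, and the C1-H4 bond forms. The products as drawn are methane, `C`, and the fragment `C/[N:4]=[NH+:8]\[C-:7](C)O`, which carries a formal positive charge on N8 and a formal negative charge on C7.

The forecaster reasoned that the hydrogen would have to bridge a nitrogen and a carbon that are poorly placed for a straight transfer. It reasoned that a bond between a carbon and a methyl group should be strong and should offer nothing like a leaving group. The methyl carbon was thought to become ready for the hydrogen only once its bond to C7 had been stretched. The forecaster argued that the hydroxyl and methyl groups on C7 would do little to steady a negative charge there. It reasoned that a product with separated charges should cost a great deal of energy without a surrounding medium, and that the new double bond between the nitrogens would repay only part of it. From all this the forecaster concluded that the barrier should be very high. It expected a late transition state, with the methyl group largely detached, the hydrogen on its way to carbon and its bond to nitrogen stretched.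

Now to the optimised saddle point, beginning with the hydrogen. At the reactant end the molecule has an N4-H4 distance of 1.02 Å at the reactant end of the path. For the bond that is being made to carbon, the calculation finds a C1-H4 distance of 1.44 Å at the transition state. On this length, the forecast of 1.50 Å for C1-H4 came out 0.06 Å too long, which counts as a hit. On the nitrogen side the same structure shows an N4-H4 distance of 1.28 Å. The forecast of 1.30 Å for N4-H4 came out 0.02 Å too long, which counts as a hit. The methyl group itself stands at a C7-C1 distance of 2.56 Å.

How far have the bonds come? A word on the terms: by bond order is meant the Wiberg bond order in the IAO basis, by charge the IAO charge, at B3LYP-D3(BJ)/def2-SVP. At the saddle point C1-H4 stands at 48% of its change in bond order at the transition state, and N4-H4 stands at 48% of its change in bond order. For the carbon-carbon bond, C7-C1 stands at 75% of its change in bond order. Over all of them, the three forming and breaking bonds have made 57% of their change in bond order on average. As to where the saddle point lies on the path, the blind forecast that the transition state would be late does not hold: this is a central transition state.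

The motion across the saddle point is described by a single imaginary frequency of 1338i cm-1. Within that mode C1-H4 makes up 52% of the stretching of the three forming and breaking bonds in the imaginary mode, and N4-H4 makes up 47% of the stretching of the three forming and breaking bonds in the imaginary mode.

What remains is the height of the climb. The convention for the energies is this: unless something else is named, an energy here is an electronic energy at ωB97M-V/def2-TZVP on geometries from B3LYP-D3(BJ)/def2-SVP in the gas phase, and a barrier is counted from the minimum at the reactant end of the path. The products lie at a reaction energy in electronic energy between the minima at the two ends of the path at ωB97M-V/def2-TZVP//B3LYP-D3(BJ)/def2-SVP in the gas phase that comes to 37.0 kcal/mol. The saddle point amounts to a 72.6 kcal/mol barrier in electronic energy above the minimum at the reactant end of the path at ωB97M-V/def2-TZVP//B3LYP-D3(BJ)/def2-SVP in the gas phase. Against that figure, the blind forecast of 64.0 kcal/mol for the barrier in electronic energy above the minimum at the reactant end of the path at ωB97M-V/def2-TZVP//B3LYP-D3(BJ)/def2-SVP in the gas phase came out 8.6 kcal/mol too low.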